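Two bonds form in `O=C1CC/[N+:1](=[CH:5]/c2ccc(F)cc2)[N-:6]1.[CH2:8]=[O:9]>>O=C1CC[N:1]2[C@H:5](c3ccc(F)cc3)[O:9][CH2:8][N:6]12`: C5-O9 and N6-C8. Nothing drawn as a single bond breaks, yet C5-N1 drops to a single bond and O9-C8 drops to a single bond.

The step drawn here, read from left to right, is a 1,3-dipolar cycloaddition of an azomethine imine to a carbonyl group. Partner A is `O=C1CC/[N+:1](=[CH:5]/c2ccc(F)cc2)[N-:6]1`, which bears N1, C5 and N6, and partner B is `[CH2:8]=[O:9]`, which bears C8 and O9.

What stands on these atoms? Partner A is built on a five-membered ring that holds a carbonyl group, two methylene groups and two nitrogens. N1 and N6 are those adjacent ring nitrogens: N1 carries the formal positive charge and N6 the formal negative charge. N6 is also bonded to the carbonyl carbon. C5 lies outside the ring, double-bonded to N1, and bears one hydrogen and the para-fluorophenyl group. Partner B offers C8 with two hydrogens and O9 with nothing further. The product holds two five-membered rings that share the nitrogen-nitrogen bond.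

A drawing of the two ends settles nothing about the road between them. Does the path pass through anything on the way? Along the path the bonds change in one stage.

What, then, marks the top of that path? The optimised structure has a single imaginary frequency of 405i cm-1 and lengths of 2.07 Å for C5-O9 and 1.82 Å for N6-C8 at the transition state. The same two contacts finish with a C5-O9 distance of 1.43 Å at the product end of the path and an N6-C8 distance of 1.46 Å.

Distances alone leave open how much bond is present, so a second measure is needed. Bond orders are Wiberg bond orders in the IAO basis and charges are IAO charges, at B3LYP-D3(BJ)/def2-SVP. The bond order of C5-O9 at the transition state, 0.30, is smaller than that of N6-C8, 0.56. C5-O9 has covered 31% of the way to its product bond order at the transition state, and N6-C8 has covered 56% of the way to its product bond order. The two bonds drawn double in the reactants stand at a bond order of 1.38 for C5-N1 and a bond order of 1.40 for O9-C8. Where between the two ends does this structure lie? The saddle point is central.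

Which partner hands over electrons? Partner A has given up 0.21 e of charge at the transition state, and partner B has taken up 0.21 e of charge at the transition state. Where on partner B does that charge show? The oxygen starts from a charge of -0.39 e on O9 at the reactant end of the path and stands at a charge of -0.51 e on O9 at the transition state.

Now the energies, beginning with the price of reaching this shape. What follows is electronic energy at ωB97M-V/def2-TZVP on geometries from B3LYP-D3(BJ)/def2-SVP in the gas phase, with each barrier counted from the separated molecules, wherever nothing else is named. Partner A needs 18.4 kcal/mol of electronic energy to distort partner A into its transition-state shape at B3LYP-D3(BJ)/def2-SVP in the gas phase. Partner B needs 13.7 kcal/mol of electronic energy to distort partner B into its transition-state shape at B3LYP-D3(BJ)/def2-SVP in the gas phase. What do the bent partners offer each other? Between them the calculation finds an electronic interaction energy of -28.3 kcal/mol between the two distorted partners at the transition state at B3LYP-D3(BJ)/def2-SVP in the gas phase.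

How high is the climb itself? The computed path has a barrier of 3.7 kcal/mol above the separated molecules, in electronic energy at ωB97M-V/def2-TZVP//B3LYP-D3(BJ)/def2-SVP in the gas phase. And where does the step end? It closes with a -29.1 kcal/mol reaction energy between the separate, relaxed molecules of the two sides, in electronic energy at ωB97M-V/def2-TZVP//B3LYP-D3(BJ)/def2-SVP in the gas phase.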